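`CC[N:6]=[N+:9]=[N-:8].N#Cc1cccc([C:5]#[CH:7])c1`

Five atoms make up the ring I care about: N6, N9, N8, C7 and C5. I write the step down and stay with that ring. The step as drawn is `CC[N:6]=[N+:9]=[N-:8].N#Cc1cccc([C:5]#[CH:7])c1>>CC[n:6]1[n:9][n:8][cH:7][c:5]1-c1cccc(C#N)c1`.

I read the left side. The partner `CC[N:6]=[N+:9]=[N-:8]` carries an ethyl group on N6. N9 is the middle nitrogen of the chain, bonded to N6 and N8. N8 is the terminal nitrogen, bonded to N9 alone. That places three of the five atoms.

The other partner is `[CH:7]#[C:5]c1cccc(C#N)c1`. C7 is the terminal alkyne carbon and bears the hydrogen. C5 is the inner alkyne carbon, bonded to C7 by the triple bond and to the benzene ring. That benzene ring also carries the cyano group, and the cyano group stands unchanged on both sides.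

Now the right side. The five atoms are closed into one ring. N6 still carries its ethyl group and is now bonded to C5. N8 is now bonded to C7. C5 still carries the benzene ring, and C7 still bears its hydrogen. So two bonds form: N6-C5 and N8-C7. N6-N9, N9-N8 and C5-C7 stand in the ring too, and I keep them in view.

As drawn, from left to right, this step is a 1,3-dipolar cycloaddition of an azide to an alkyne.

I have open questions, and I take them one at a time. My terms come next. The level is B3LYP-D3(BJ)/def2-SVP in the gas phase and the energies are given in electronic energy, unless something else is named; a barrier is counted from the complex of the two partners. Also, by bond order is meant the Wiberg bond order in the IAO basis.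

I walk the path from the reactant end. The path has a single stage.

Where does the transition state lie, and where do N6-C5 and N8-C7 stand at that point? The transition state comes at 29% of the stretch of the path in which the bonds change. At 29% of the stretch of the path in which the bonds change the electronic energy at B3LYP-D3(BJ)/def2-SVP in the gas phase is 18.9 kcal/mol above the complex of the two partners, with N6-C5 at 2.22 Å (bond order 0.25), N8-C7 at 2.13 Å (0.33).

How high is this barrier? The calculation gives an 18.9 kcal/mol barrier in electronic energy above the complex of the two partners at B3LYP-D3(BJ)/def2-SVP in the gas phase. Beside it stands a 22.6 kcal/mol barrier in electronic energy above the complex of the two partners at ωB97M-V/def2-TZVP//B3LYP-D3(BJ)/def2-SVP in the gas phase.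

How far have the two forming bonds changed at the transition state? The two forming bonds have made 22% of their change in bond order at the transition state, on average: by that measure (under 40% early, over 60% late) it is early; where it lies on the way, in per cent of the stretch, is another measure.

I keep going past that point, with my eye on C5 and C7.

What do N6-C5 and N8-C7 look like down the other side of the barrier? At 98% of the stretch of the path in which the bonds change the electronic energy at B3LYP-D3(BJ)/def2-SVP in the gas phase is 54.2 kcal/mol below the complex of the two partners, with N6-C5 at 1.46 Å (bond order 1.15), N8-C7 at 1.39 Å (1.29). At 98% of that stretch the path is not yet at its end: the energy there lies 12.8 kcal/mol above the minimum at the product end of the path. The calculation puts the whole step at a reaction energy of -67.0 kcal/mol in electronic energy between the minima at the two ends of the path at B3LYP-D3(BJ)/def2-SVP in the gas phase.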